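Groups at the reacting atoms, straight off the drawing: `CC(=O)[C:1]#[N+:3][O-:6].c1cc([CH:7]=[CH2:8])ccn1>>CC(=O)[C:1]1=[N:3][O:6][C@@H:7](c2ccncc2)[CH2:8]1`. The step drawn here, read from left to right, is a 1,3-dipolar cycloaddition of a nitrile oxide to an alkene.

One molecule, `CC(=O)[C:1]#[N+:3][O-:6]`, is the nitrile oxide. Its carbon C1 carries an acetyl group, joined through the carbonyl carbon, and is triply bonded to N3. N3 carries the formal positive charge. O6, bonded to N3, carries the formal negative charge. None of the acetyl atoms is labelled, and no bond among them changes.

The other molecule, `[CH2:8]=[CH:7]c1ccncc1`, is the alkene: a vinyl group on a pyridine ring. C7 is the inner alkene carbon. It bears one hydrogen and the pyridine ring, joined at the ring carbon opposite the ring nitrogen. C8 is the outer alkene carbon, a methylene end with two hydrogens and no other group. The ring nitrogen is unlabelled, and no bond to it changes.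

Two bonds form, each joining one end of the nitrile oxide to one end of the alkene. C1-C8 joins the carbon with the acetyl group to the methylene end. O6-C7 joins the oxygen to the carbon with the pyridine ring. C1-N3 drops from a triple to a double bond, and C8-C7 drops to a single bond. N3-O6 is drawn single on both sides of the arrow. At the saddle point the reacting atoms form a ring of five atoms.

New in `CC(=O)[C:1]1=[N:3][O:6][C@@H:7](c2ccncc2)[CH2:8]1` is a ring of five atoms, in the order C1, N3, O6, C7, C8, with the formal charges gone. C1 still bears the acetyl group. C7 now bears O6, the pyridine ring and one hydrogen, and is drawn as a stereocentre. C8 is a ring methylene.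

The geometries come from B3LYP-D3(BJ)/def2-SVP; the barriers, electronic energies in the gas phase, count from the separated molecules. At B3LYP-D3(BJ)/def2-SVP this step's barrier is 3.1 kcal/mol, at ωB97M-V/def2-TZVP 8.1 kcal/mol: a move by +5.0 kcal/mol. In its class, 1,453 steps computed alike, the same change comes to +4.9 kcal/mol in the median and to between +3.8 kcal/mol and +5.7 kcal/mol in eight of ten: this step lies inside that span. A next step of this class computed alike: its barrier at B3LYP-D3(BJ)/def2-SVP plus the class's median, give or take 1.1 kcal/mol, is what to expect at ωB97M-V/def2-TZVP: it held in eight of ten or more of these steps. For this step the sum is 8.0 kcal/mol and the barrier at ωB97M-V/def2-TZVP 8.1 kcal/mol: 0.1 kcal/mol apart, within the allowance.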